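How far along its path does the saddle point of this step lie, and does the step go with its class? At the reactant end of the path, before any bond has started to change, stands the species on the left of this reaction: `C[N+:1]([C-:3](c1ccccc1Cl)[CH:9]=[CH2:4])=[CH2:7]>>C[N:1]1[C:3](c2ccccc2Cl)=[CH:9][CH2:4][CH2:7]1`. The step drawn here, read from left to right, is a 1,5-electrocyclisation of a C-vinyl azomethine ylide.

The backbone of the left-hand species is an open row of five atoms: C7, N1, C3, C9, C4. N1 carries the formal positive charge, a methyl group and a double bond to C7, a methylene carbon with two hydrogens. C3 carries the formal negative charge and is bonded to N1, to C9 and to a phenyl ring. That ring has a chlorine on the carbon next to the one attached to C3, which makes it an ortho-chlorophenyl group. C9 bears one hydrogen and is joined by a double bond to C4, a second methylene carbon with two hydrogens; C9 and C4 are the vinyl group on C3. The two ends of the row, C7 and C4, bear hydrogen alone, while the other groups stand at the inner atoms: the methyl group on N1 and the ortho-chlorophenyl group on C3.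

Now the bonds. C7-C4 forms: it is the one new bond, and it joins the two ends of the row, so a ring closes. No bond breaks. N1-C7 drops to a single bond, C9-C4 drops to a single bond, and C3-C9 rises to a double bond. The product on the right is a ring of five atoms, N1, C3, C9, C4 and C7, with no formal charge on any atom. N1 has three single bonds: to the methyl carbon, to C3 and to C7. C3 keeps the ortho-chlorophenyl group and is joined by the ring double bond to C9, which keeps its one hydrogen. C4 and C7, each still with two hydrogens, are the two saturated ring carbons, bonded to each other. The step takes a chain with two opposite formal charges to a neutral ring bearing the same methyl and ortho-chlorophenyl groups.

How far a bond has come means the share that it has made of its change in Wiberg bond order between the path's two ends; energies are electronic, at B3LYP-D3(BJ)/def2-SVP, in the gas phase, counted from the minimum at the reactant end of the path. The step has a barrier of 9.0 kcal/mol and a reaction energy of -40.2 kcal/mol. The saddle point has C7-C4 at 2.46 Å (bond order 0.42). At the saddle point the forming bond has come 31% of its way; its class, 95 steps computed alike, has a median of 31%, with eight of ten from 30% to 33%: this step lies at that median. Of these steps the half with a reaction energy of -40.9 kcal/mol or under has its saddle points at a median of 31%, the other half at 32%: within a point of each other: in this class the two halves do not part; this step is of the less downhill half. Three classes, computed alike and ordered by their median reaction energies, each with that median and, behind it, the median of how far the bonds have come at its saddle points: this step's own class, 95 steps: -40.9 kcal/mol, 31%; 118 steps of the kind a six-electron ring closure of a dienylketene to a cyclohexa-2,4-dienone: -28.6 kcal/mol, 27%; 183 steps of the kind a 1,5-shift of an acyl group between the two oxygens of an enol ester of a 1,3-dicarbonyl compound: +0.3 kcal/mol, 50%. Eight of ten or more of the steps of this step's class keep within 2 points of its median; allow for as much on a next step of the class.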